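Five atoms make up the ring in which the bonds change at the saddle point of this reaction, `C[C:1](C)=[S+:3][O-:6].CC(C)(C)[C:9]#[C:2]C>>CC(C)(C)[C:9]1=[C:2](C)[O:6][S:3][C:1]1(C)C`: C1, S3 and O6 from one molecule, C9 and C2 from the other.

As drawn, from left to right, this step is a 1,3-dipolar cycloaddition of a sulfine (a thiocarbonyl oxide) to an alkyne.

The sulfine, `C[C:1](C)=[S+:3][O-:6]`, offers a chain of three atoms, with C1 at one end, S3 in the centre and O6 at the other end. C1 is doubly bonded to S3, S3 is singly bonded to O6, and the formal charges are drawn as plus on S3 and minus on O6. Besides S3, C1 bears two methyl groups. The alkyne, `C[C:2]#[C:9]C(C)(C)C`, offers two atoms, C9 and C2, joined by a triple bond. C2 carries a methyl group. C9 carries a tert-butyl group, so its neighbour outside the reacting atoms is a carbon with three methyl groups of its own. The two alkyne carbons therefore differ in what they bear, and none of the five reacting atoms bears a hydrogen.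

Two bonds form in this step, and each links an end of the chain to a carbon of the alkyne. C1-C9 forms between the carbon with the two methyl groups and the alkyne carbon with the tert-butyl group. O6-C2 forms between the oxygen and the alkyne carbon with the methyl group. Nothing breaks as drawn. C1-S3 drops to a single bond. C9-C2 is drawn triple in the alkyne and double in the product, and S3-O6 is drawn single on both sides of the arrow.

The product, `C[C:2]1=[C:9](C(C)(C)C)[C:1](C)(C)[S:3][O:6]1`, is a five-membered ring of three carbons, one sulfur and one oxygen, and it carries no formal charges as drawn. Going round it, C1 is bonded to S3, S3 to O6, O6 to C2, C2 to C9, and C9 back to C1. C1 keeps its two methyl groups and now has four single bonds. C2 keeps its methyl group and C9 its tert-butyl group, one on each end of the ring's double bond.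

At B3LYP-D3(BJ)/def2-SVP in the gas phase: electronic energies, counted from the complex of the two partners; a bond's progress is the share made of its change in Wiberg bond order between the path's two ends. This step's barrier is 27.0 kcal/mol and its reaction energy -39.1 kcal/mol. The saddle point has C1-C9 at 2.36 Å (bond order 0.32) and O6-C2 at 2.09 Å (bond order 0.31). There the two forming bonds have come 31% of their way on the mean; in its class, 405 steps computed alike, the median is 30% and eight of ten lie between 28% and 31%: this step lies at the upper edge of that span, within a point of its end. These steps split at their median reaction energy, -57.5 kcal/mol: the more downhill half has its saddle points at a median of 29%, the other half at 30%: within a point of each other: in this class the two halves do not part; this step is of the less downhill half. From class to class: of the 87 classes computed alike, the third whose median reaction energies are the most downhill (-107.9 kcal/mol to -31.5 kcal/mol) has its classes' saddle points at a median of 27%, the middle third 39%, the third at the uphill end (-9.5 kcal/mol to +39.7 kcal/mol) 51%; this step's class, at -57.5 kcal/mol, is of the first third; for related steps textbooks know this direction, the more downhill the earlier the saddle point, as the Hammond postulate. Eight of ten or more of the steps of this step's class keep within 2 points of its median; allow for as much on a next step of the class. A basis as small as def2-SVP describes oxidised sulfur poorly. With the geometries unchanged, a better level, ωB97M-V/def2-TZVP, gives this step a barrier of 34.2 kcal/mol and a reaction energy of -32.4 kcal/mol. At ωB97M-V/def2-TZVP the median reaction energy for this step's class would be about -50 kcal/mol in place of -57.5 kcal/mol.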